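Look at the step as drawn, and look at who sits where: `CO[c:3]1[cH:1][cH:10][cH:9]c(=O)[o:4]1.C[C:5]#[CH:8]>>CO[C@:3]12[CH:1]=[CH:10][C@H:9](C(=O)[O:4]1)[C:5](C)=[CH:8]2`. C3 of the ring carries the methoxy group and also the ring oxygen O4. C9, at the other end of the reacting stretch, stands next to the ring's carbonyl carbon and carries one hydrogen. What about the alkyne? Its C5 end bears the methyl group and its C8 end bears a hydrogen. So which atoms meet? The product tells you: two bonds form, C9-C5 and C3-C8. The step drawn here, read from left to right, is a Diels-Alder reaction of a 2-pyrone with an alkyne.

What else changes in the drawing? C5-C8 is a triple bond in the alkyne and a double bond in the product. In the ring, C10-C1 rises to a double bond, while C9-C10 and C1-C3 each drop to a single bond.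

The saddle point of this step and the minima on both sides were optimised at B3LYP-D3(BJ)/def2-SVP, in the gas phase. Every other level you meet below is a single point on those geometries. That leaves you two open questions. What barrier does each level give for this one saddle point? And how far does each stand from the level of the optimisation?

The setting, unless another is named: electronic energy, B3LYP-D3(BJ)/def2-SVP, the gas phase, with a barrier measured from the separated molecules.

Start with the level of the optimisation itself, which gives a 21.4 kcal/mol barrier at B3LYP-D3(BJ)/def2-SVP in the gas phase, in electronic energy, above the separated molecules. Leave the dispersion term off and you have a 30.4 kcal/mol barrier at B3LYP/def2-SVP//B3LYP-D3(BJ)/def2-SVP in the gas phase, in electronic energy, above the separated molecules. The other level with that term left off yields a 29.3 kcal/mol barrier at B3LYP/6-31G(d)//B3LYP-D3(BJ)/def2-SVP in the gas phase, in electronic energy, above the separated molecules. Keep the dispersion term, change the basis set, and you have a 24.9 kcal/mol barrier at B3LYP-D3(BJ)/def2-TZVP//B3LYP-D3(BJ)/def2-SVP in the gas phase, in electronic energy, above the separated molecules. A different functional with its own basis set yields a 21.4 kcal/mol barrier at M06-2X/6-31G(d)//B3LYP-D3(BJ)/def2-SVP in the gas phase, in electronic energy, above the separated molecules.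

And the two ends of the step? Take the levels in the same order. You begin with a -30.5 kcal/mol reaction energy at B3LYP-D3(BJ)/def2-SVP in the gas phase, in electronic energy, between the separate, relaxed molecules of the two sides. Next comes a -22.2 kcal/mol reaction energy at B3LYP/def2-SVP//B3LYP-D3(BJ)/def2-SVP in the gas phase, in electronic energy, between the separate, relaxed molecules of the two sides. The third entry is a -23.6 kcal/mol reaction energy at B3LYP/6-31G(d)//B3LYP-D3(BJ)/def2-SVP in the gas phase, in electronic energy, between the separate, relaxed molecules of the two sides. The fourth is a -24.6 kcal/mol reaction energy at B3LYP-D3(BJ)/def2-TZVP//B3LYP-D3(BJ)/def2-SVP in the gas phase, in electronic energy, between the separate, relaxed molecules of the two sides. The calculation closes this series with a -35.6 kcal/mol reaction energy at M06-2X/6-31G(d)//B3LYP-D3(BJ)/def2-SVP in the gas phase, in electronic energy, between the separate, relaxed molecules of the two sides.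

Now back to the saddle point, and to your second question. How far does each level stand from the level of the optimisation? At B3LYP-D3(BJ)/def2-SVP, in electronic energy, the D3(BJ) dispersion term lowers the barrier, counted from the separated molecules, by 9.0 kcal/mol. For the other level with that term left off, set against B3LYP-D3(BJ)/def2-SVP, B3LYP/6-31G(d)//B3LYP-D3(BJ)/def2-SVP raises the barrier, counted from the separated molecules, by 7.9 kcal/mol; both barriers are in electronic energy in the gas phase. Now the change of basis set: set against B3LYP-D3(BJ)/def2-SVP, B3LYP-D3(BJ)/def2-TZVP//B3LYP-D3(BJ)/def2-SVP raises the barrier, counted from the separated molecules, by 3.5 kcal/mol; both barriers are in electronic energy in the gas phase. And the different functional? Set against B3LYP-D3(BJ)/def2-SVP, M06-2X/6-31G(d)//B3LYP-D3(BJ)/def2-SVP moves the barrier, counted from the separated molecules, by 0.0 kcal/mol: the two values count as about the same; both barriers are in electronic energy in the gas phase. Outside that comparison, ωB97M-V/def2-TZVP, which benchmarks usually find more accurate, gives this step a barrier of 24.6 kcal/mol and a reaction energy of -34.4 kcal/mol on the same geometries.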